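Which bonds have to be made and broken, by atom label, can be read from the reaction as drawn: `C[CH:9]([NH:6][CH:4](N)C#N)[CH3:2]>>C/[CH:9]=[NH+:6]/[C-:4](N)C#N.[CH4:2]`. What is called its class here: steps of two public data sets, computed anew, whose bonds form, break and change in order between the same elements and in the same pattern as this one's.

The bond to be made is C2-H4; the bonds to be broken are C4-H4 and C9-C2. The starting material is one neutral open-chain molecule, `C[CH:9]([CH3:2])[NH:6][CH:4](N)C#N`. Its two parts are joined through N6, a secondary amine nitrogen that carries one hydrogen. On one side of N6 stands an isopropyl group, whose central carbon C9 bears its own hydrogen, an unlabelled methyl group and the methyl group C2. On the other side stands C4, a carbon with four different substituents: N6, H4, a primary amino group and a cyano group. The amino group, the cyano group and the unlabelled methyl group take part in none of the bonds that change. H4 and C2 start on different carbons, and the chain between those carbons runs from C4 through N6 to C9. The atoms H4 and C2 end up bonded to each other, apart from the remaining skeleton. One molecule gives two: C2 and H4 leave as methane, `C`, and the rest is `C/[CH:9]=[NH+:6]/[C-:4](N)C#N`. In that second product C9-N6 rises to a double bond; C9 bears its hydrogen and the unlabelled methyl group, N6 bears its hydrogen and a formal positive charge, and C4 bears the amino group, the cyano group and a formal negative charge.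

Barriers from the minimum at the reactant end of the path, in electronic energy, in the gas phase, on geometries optimised at B3LYP-D3(BJ)/def2-SVP. This step's barrier is 76.8 kcal/mol at M06-2X/def2-TZVP and 77.3 kcal/mol at ωB97M-V/def2-TZVP: it moves by +0.5 kcal/mol. That move has a median of +0.3 kcal/mol in its class (48 steps computed alike) and runs from -0.4 kcal/mol to +1.1 kcal/mol in eight of ten: this step lies inside that span. Between M06-2X/def2-TZVP and ωB97M-V/def2-TZVP the class's median move is small, +0.3 kcal/mol: on a next step of this class computed alike it is the allowance that counts: 0.8 kcal/mol around the barrier at M06-2X/def2-TZVP with the median added, as in eight of ten or more of these steps. For this step the sum is 77.1 kcal/mol and the barrier at ωB97M-V/def2-TZVP 77.3 kcal/mol: 0.2 kcal/mol apart, within the allowance; taken as it is, the barrier at M06-2X/def2-TZVP misses that at ωB97M-V/def2-TZVP by 0.5 kcal/mol; this step is itself among the 48 steps counted.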